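The same two molecules, the diene `C/[CH:6]=[CH:7]/[CH:8]=[CH2:4]` and its partner `C/[CH:2]=[CH:9]/C=O`, start all four paths of this case. In the diene, C4 is the methylene end and C6 carries a methyl group; in the partner, C2 carries a methyl group and C9 carries the formyl group. Two new carbon-carbon bonds form on every path, and what differs is which ends meet. On the ortho paths the new bonds are C4-C2 and C6-C9; on the meta paths the new bonds are C4-C9 and C6-C2. In the same step C8-C7 rises to a double bond, while C4-C8 and C7-C6 drop to single bonds, and C9-C2 in the partner drops to a single bond as well. At each transition state the reacting atoms form a ring of six atoms.

Each pairing of ends comes as an endo and as an exo path, and each path has its own product: endo meta gives `C[C@H]1[C@H](C)C=CC[C@@H]1C=O`, exo ortho gives `C[C@@H]1C=CC[C@H](C)[C@H]1C=O`, exo meta gives `C[C@H]1[C@@H](C)C=CC[C@@H]1C=O` and endo ortho gives `C[C@@H]1C=CC[C@@H](C)[C@@H]1C=O`. Three questions are open. How high does each transition state stand above the starting molecules? Do the pairing of the ends and the endo or exo name separate the paths? And how far has each of the two new bonds come at the transition state?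

The bond orders are of Wiberg's kind, in the IAO basis, at B3LYP-D3(BJ)/def2-SVP. The calculation places C4-C9 at 2.37 Å and C6-C2 at 2.12 Å at the transition state of the endo meta path. In bond order, C4-C9 has covered 28% of the way to its product bond order, and C6-C2 has covered 44% of the way to its product bond order. Optimisation locates C4-C2 at 2.02 Å and C6-C9 at 2.56 Å at the transition state of the exo ortho path. For these two bonds, C4-C2 has covered 48% of the way to its product bond order, and C6-C9 has covered 24% of the way to its product bond order. Back on the meta pairing, the optimised structure has C4-C9 at 2.40 Å and C6-C2 at 2.10 Å at the transition state of the exo meta path. Here C4-C9 has covered 29% of the way to its product bond order, and C6-C2 has covered 44% of the way to its product bond order. The remaining path shows C4-C2 at 2.03 Å and C6-C9 at 2.55 Å at the transition state of the endo ortho path. Its bond orders tell the same kind of story in numbers: C4-C2 has covered 49% of the way to its product bond order, and C6-C9 has covered 22% of the way to its product bond order.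

Now the heights. The level is ωB97M-V/def2-TZVP//B3LYP-D3(BJ)/def2-SVP in the gas phase and the energies are given in electronic energy, unless something else is named; a barrier is counted from the separated molecules. The calculation gives a barrier on the endo meta path of 20.2 kcal/mol in electronic energy above the separated molecules at ωB97M-V/def2-TZVP//B3LYP-D3(BJ)/def2-SVP in the gas phase. Next comes a barrier on the exo ortho path of 19.2 kcal/mol in electronic energy above the separated molecules at ωB97M-V/def2-TZVP//B3LYP-D3(BJ)/def2-SVP in the gas phase. Then comes a barrier on the exo meta path of 19.6 kcal/mol in electronic energy above the separated molecules at ωB97M-V/def2-TZVP//B3LYP-D3(BJ)/def2-SVP in the gas phase. The fourth path has a barrier on the endo ortho path of 18.6 kcal/mol in electronic energy above the separated molecules at ωB97M-V/def2-TZVP//B3LYP-D3(BJ)/def2-SVP in the gas phase.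

Set the two ortho paths side by side: the barrier in electronic energy above the separated molecules at ωB97M-V/def2-TZVP//B3LYP-D3(BJ)/def2-SVP in the gas phase of the exo ortho path and that of the endo ortho path lie 0.6 kcal/mol apart, which counts as about the same. On that gap, the endo ortho path and the exo ortho path lie too close to name a winner. Within the endo pair, the barrier in electronic energy above the separated molecules at ωB97M-V/def2-TZVP//B3LYP-D3(BJ)/def2-SVP in the gas phase on the endo ortho path, 18.6 kcal/mol, is lower than that on the endo meta path, 20.2 kcal/mol. Within the exo pair, the barrier in electronic energy above the separated molecules at ωB97M-V/def2-TZVP//B3LYP-D3(BJ)/def2-SVP in the gas phase on the exo ortho path, 19.2 kcal/mol, and that on the exo meta path, 19.6 kcal/mol, are about the same. The four paths show a range of 1.6 kcal/mol between the lowest and the highest value of the barrier in electronic energy above the separated molecules at ωB97M-V/def2-TZVP//B3LYP-D3(BJ)/def2-SVP in the gas phase in the series.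

Which new bond has come further at each transition state? On the meta pairing in its endo form, C6-C2 is further along than C4-C9 at the transition state of the endo meta path. On the ortho pairing, at the transition state of the endo ortho path, C6-C9 is less advanced than C4-C2, and at the transition state of the exo ortho path, C6-C9 is less advanced than C4-C2. In distance, C4-C9 at the transition state of the exo meta path, 2.40 Å, is longer than C6-C2, 2.10 Å. And where on the way do these structures stand? The transition state is early in all four paths.

Each path ends at its own product. The endo meta path comes to a reaction energy on the endo meta path of -39.5 kcal/mol in electronic energy between the separate, relaxed molecules of the two sides at ωB97M-V/def2-TZVP//B3LYP-D3(BJ)/def2-SVP in the gas phase. The exo ortho path shows a reaction energy on the exo ortho path of -40.7 kcal/mol in electronic energy between the separate, relaxed molecules of the two sides at ωB97M-V/def2-TZVP//B3LYP-D3(BJ)/def2-SVP in the gas phase. The exo meta path has a reaction energy on the exo meta path of -39.8 kcal/mol in electronic energy between the separate, relaxed molecules of the two sides at ωB97M-V/def2-TZVP//B3LYP-D3(BJ)/def2-SVP in the gas phase. Beside these stands a reaction energy on the endo ortho path of -39.2 kcal/mol in electronic energy between the separate, relaxed molecules of the two sides at ωB97M-V/def2-TZVP//B3LYP-D3(BJ)/def2-SVP in the gas phase.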